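Notes on this ketene step, for later. Start with the groups around the reacting atoms. The ketene `C=C[CH:3]=[C:4]=O` has its carbonyl carbon at C4, doubly bonded to the oxygen on one side and to C3 on the other. C3 carries one hydrogen and a vinyl group, so the chain runs vinyl, C3, C4, oxygen. The partner is the ring alkene `C1CO[CH:5]=[CH:9]C1`. Its double bond joins C5 and C9, and each of these carbons carries one hydrogen. C5 is bonded directly to the ring oxygen. C9 is bonded to a methylene group, and two other methylene groups lead on from there round to the oxygen. That ring has six atoms: one oxygen, three methylene groups and the two alkene carbons. So the two ends of the ring double bond differ in what sits next to them, oxygen at C5 and carbon at C9. The two ends of the ketene double bond differ as well: C4 has the oxygen and C3 has the vinyl group.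

Which end meets which? The reaction as drawn settles that: `C=C[CH:3]=[C:4]=O.C1CO[CH:5]=[CH:9]C1>>C=C[C@@H:3]1[C:4](=O)[C@H:9]2CCCO[C@@H:5]12`. Reading across the arrow, C3 ends up bonded to C5, and C4 ends up bonded to C9. So C3-C5 forms and C4-C9 forms. C3-C4 drops to a single bond, and C9-C5 drops to a single bond. The carbon-oxygen double bond at C4 stands on both sides of the arrow, and so does the vinyl double bond on C3. The product is a cyclobutanone fused to the six-membered oxygen ring, and the two rings share one carbon-carbon bond. In it the carbonyl carbon C4 is bonded to C9, and C5 is the carbon that holds both the ring oxygen and C3. C3, C5 and C9 are each drawn with a defined stereochemistry.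

No structure was relaxed in a solvent: each number there rests on single points at the gas-phase geometries and is set against the gas phase; energies are electronic, at B3LYP-D3(BJ)/def2-SVP, the barrier counted from the complex of the two partners; 0.5 kcal/mol or less counts as about the same. The calculation gives this step a barrier of 17.3 kcal/mol in the gas phase. With the conductor-like model, acetonitrile lowers the barrier by 7.9 kcal/mol; toluene lowers it by 4.1 kcal/mol. With SMD, acetonitrile lowers the barrier by 8.2 kcal/mol; toluene lowers it by 3.7 kcal/mol. For each solvent the two continuum models, the conductor-like one and SMD, give barriers within 0.5 kcal/mol of each other. The charges are IAO charges. The labelled atoms are C3, the ketene carbon with the vinyl group; C4, the ketene carbonyl carbon; C5, the alkene carbon on the ring oxygen; and C9, the alkene carbon on a ring methylene; C3-C5 and C4-C9 form, while C3-C4 and C9-C5 each drop to a single bond. At the transition state the labelled atoms bear about as much charge, signs aside, as at the reactant end of the path. Of every 100 steps computed alike whose labelled atoms bear about as much charge, signs aside, at the transition state, acetonitrile in the conductor-like model lowers the barrier in 54, leaves it about the same in 33 and raises it in 13: this step is one of the 54 with the lower barrier; in SMD acetonitrile lowers this step's barrier.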